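Notes to self on the fragmentation of `C[CH2:6][CH2:4][C@H:1](N)[N:8](C)N` into `C=CN` and `CCN(C)N`. The forecaster thought at once of a four-centre reshuffling of sigma bonds, and it reasoned that poor orbital overlap in such a ring should make the barrier very large.

What the drawn structures say, so I have it straight. In the reactant N8 is bonded to C1, C1 to C4 and C4 to C6. In the products N8 sits on C6 in one molecule, and C1 and C4 share a double bond in the other. The labelled reaction is `C[N:8](N)[C@@H:1](N)[CH2:4][CH2:6]C>>N[CH:1]=[CH2:4].C[N:8](N)[CH2:6]C`. C6-N8 forms. C4-C6 breaks. C1-N8 breaks. C1-C4 rises to a double bond. The reacting atoms N8, C1, C4 and C6 form a ring of four atoms at the transition state.

Now how the forecaster got to its guesses. The forecaster reasoned that two features should bring the barrier down from the top of the usual range. It thought that the lone pair of the amino group on C1 could support an iminium-like C1 as N8 leaves. It reasoned that the lone pair on N8 could attack C6 and push C4 off from the front side, and it expected that displacement at a saturated carbon to remain costly. From these points the forecaster concluded that the barrier should sit near the bottom of that range.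

For the geometry, the forecaster argued that the aminal carbon should let go of N8 easily, so it expected C1-N8 to be largely broken at the saddle point. It pictured C6 held between C4 and N8, and it expected C4-C6 to be substantially stretched. The forecaster judged that two extended breaking bonds should make the transition state a late one.

The energies are electronic energies at B3LYP-D3/TZVP in the gas phase, each side as the set optimised it, each molecule on its own: the energies and the saddle point come from the RGD1 data set, which assigned the saddle point to this reaction with a trained classifier and reports no path followed from it at a DFT level. Ours are the bond orders (Wiberg, IAO basis) and the IAO charges, at B3LYP-D3(BJ)/def2-SVP on the set's geometries.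

Geometry comes ahead of the energies in these notes. For the carbon-carbon bond that breaks, the optimised saddle point has a C4-C6 distance of 2.50 Å at the transition state. The forecast of 2.10 Å for C4-C6 is 0.40 Å shorter than the calculated value. For the carbon-nitrogen bond that breaks, the same structure has a C1-N8 distance of 1.60 Å. On that length, the forecast of 2.50 Å for C1-N8 is 0.90 Å longer than the calculated value. The new bond is worth noting beside them: the structure shows a C6-N8 distance of 2.03 Å.

The bond orders give the same ring in another measure. The analysis finds a bond order of 0.41 for C4-C6 and a bond order of 0.77 for C1-N8. As shares of the change between reactant and products: C4-C6 has made 59% of its change in bond order, and C1-N8 has made 22% of its change in bond order. For the forming bond, C6-N8 has made 45% of its change in bond order. The bond that becomes the double bond of the enamine has a bond order of 1.12 for C1-C4. Across the ring, on average the three forming and breaking bonds stand at 42% of their change in bond order. Where the saddle point stands between the two sides: the blind forecast that the transition state would be late does not hold: this is a central transition state.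

Last the energies. The calculation gives a 19.7 kcal/mol reaction energy. For the back reaction there is a reverse barrier of 78.3 kcal/mol above the separate products. In the forward direction the saddle point means a barrier of 98.0 kcal/mol above the reactant. For the height of this step, the blind forecast of 82.0 kcal/mol for the barrier lies 16.0 kcal/mol under the calculated value.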